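Start at the reactant end of the path, with every bond still as drawn in the reactant. The step, with labels on the reacting atoms: `NC(=O)/[CH:5]=[CH:4]/[CH2:9][O:7][C:8]#[N:6]>>NC(=O)[C@@H:5]([N:6]=[C:8]=[O:7])[CH:4]=[CH2:9]`. As drawn, from left to right, this step is a [3,3]-sigmatropic rearrangement of an allylic cyanate or thiocyanate to an isocyanate or isothiocyanate.

Walking along the reactant, which is an open chain: at one end sits the amide group, its carbonyl carbon bonded to C5. C5 and C4 are the two carbons of a carbon-carbon double bond, drawn trans, and each bears one hydrogen. C4 is bonded to C9, a methylene carbon, and C9 carries O7. O7 links on to C8, and C8 is triple-bonded to N6, the terminal atom of the chain. So the cyanate group hangs on C9 by its oxygen, and its nitrogen carries nothing further. The three carbons C5, C4 and C9 form the allylic unit: the amide group stands on one end of it, the cyanate oxygen on the other.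

Now the bonds. One bond forms and one breaks: N6-C5 forms, O7-C9 breaks. The remaining four change order as drawn. C8-O7 rises to a double bond. C9-C4 rises to a double bond. N6-C8 goes from a triple bond to a double bond. C4-C5 drops to a single bond.

The product is an isomer of the reactant, and no hydrogen changes place: C5 and C4 keep one each, C9 keeps two. N6, C8 and O7 now make up an isocyanate group, bonded to C5 through N6. C4 and C9 make up a terminal carbon-carbon double bond, with C9 as its methylene end. C5 now bears four different groups, namely a hydrogen, the amide group, the isocyanate group and C4, and it is drawn as a stereocentre with one definite configuration.

In the calculation the saddle point has the reacting atoms in a ring of six atoms, N6, C8, O7, C9, C4 and C5, and the amide's carbonyl group is s-cis to the reacting C4-C5 double bond. Of these six, C5 is the one carbon bearing a group other than hydrogen, and that group is the amide. Its carbonyl carbon and its nitrogen carry no labels and stay as drawn on both sides of the step. C4 and C9 bear hydrogens alone, and O7, C8 and N6 bear no substituent at all.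

How far a bond has come means the share that it has made of its change in Wiberg bond order between the path's two ends; energies are electronic, at B3LYP-D3(BJ)/def2-SVP, in the gas phase, counted from the minimum at the reactant end of the path. The step has a barrier of 11.8 kcal/mol and a reaction energy of -28.6 kcal/mol. The saddle point in numbers: N6-C5 2.47 Å (bond order 0.17) and O7-C9 2.06 Å (bond order 0.32). The 162 steps of its class, computed alike, have a median of 38% for how far the two forming and breaking bonds have come at the saddle point, and eight of ten lie between 34% and 41%; here it is 40% on the mean: this step lies at the upper edge of that span. Up to a reaction energy of -29.8 kcal/mol, their median, these steps make up the more downhill half, with saddle points at a median of 36%; the other half at 40%: in this class the bonds have come less far at the saddle points of the more downhill steps; this step is of the less downhill half. From class to class: of the 87 classes computed alike, the third whose median reaction energies are the most downhill (-107.9 kcal/mol to -31.5 kcal/mol) has its classes' saddle points at a median of 27%, the middle third 39%, the third at the uphill end (-9.5 kcal/mol to +39.7 kcal/mol) 51%; this step's class, at -29.8 kcal/mol, is of the middle third; for related steps textbooks know this direction, the more downhill the earlier the saddle point, as the Hammond postulate.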